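The reactant `O=[C:2]1[O:5][CH2:4][C@@H:3]1C(F)(F)F` is a four-membered lactone. Its ring holds the carbonyl carbon C2, the ring oxygen O5, the methylene carbon C4 and the carbon C3, which bears a trifluoromethyl group and one hydrogen. An exocyclic oxygen sits on C2. In the drawn step C3-C4 breaks and O5-C2 breaks. These are opposite edges of the ring, so the ring falls into two fragments of two ring atoms each. C3-C2 rises to a double bond in `O=C=CC(F)(F)F`, and C4-O5 rises to a double bond in `C=O`.

From the structures alone, the forecaster reasoned that a four-centre fragmentation of this kind is formally forbidden and would therefore run unevenly. It reasoned that the polarised carbon-oxygen ring bond should stretch ahead of the carbon-carbon bond. The trifluoromethyl group was expected to steady carbanion-like character at C3 as the second bond lengthens. The forecaster argued that opening the small ring should ease the climb compared with an open-chain ester. For the energy balance, the forecaster reasoned that two sigma bonds are traded for two pi bonds, and it thought that neither product is especially stabilised, so the step should end somewhat above its start.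

Before any energy is quoted its convention has to be fixed: the level is ωB97M-V/def2-TZVP//B3LYP-D3(BJ)/def2-SVP in the gas phase and the energies are given in electronic energy, unless something else is named; a barrier is counted from the reactant at its lowest located minimum. For the saddle point of this ring opening the calculation gives a 60.5 kcal/mol barrier in electronic energy above the reactant at its lowest located minimum at ωB97M-V/def2-TZVP//B3LYP-D3(BJ)/def2-SVP in the gas phase. On the height of the climb, the blind forecast of 48.0 kcal/mol for the barrier in electronic energy above the reactant at its lowest located minimum at ωB97M-V/def2-TZVP//B3LYP-D3(BJ)/def2-SVP in the gas phase was 12.5 kcal/mol too low. The products lie at a reaction energy of 36.1 kcal/mol in electronic energy between the separate, relaxed molecules of the two sides at ωB97M-V/def2-TZVP//B3LYP-D3(BJ)/def2-SVP in the gas phase. The blind forecast of 12.0 kcal/mol for the reaction energy in electronic energy between the separate, relaxed molecules of the two sides at ωB97M-V/def2-TZVP//B3LYP-D3(BJ)/def2-SVP in the gas phase was 24.1 kcal/mol too low.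

The same saddle point can be quoted in other kinds of energy. As the opening correction, going from electronic energy to electronic energy with zero-point energy at B3LYP-D3(BJ)/def2-SVP in the gas phase lowers the barrier, counted from the reactant at its lowest located minimum, by 3.4 kcal/mol. The enthalpy of activation is the difference in heat content between saddle point and reactant, that is, electronic energy plus zero-point and thermal terms. Here going from electronic energy to enthalpy at B3LYP-D3(BJ)/def2-SVP in the gas phase lowers the barrier, counted from the reactant at its lowest located minimum, by 2.9 kcal/mol, which leaves a 57.6 kcal/mol barrier in enthalpy above the reactant at its lowest located minimum at ωB97M-V/def2-TZVP//B3LYP-D3(BJ)/def2-SVP in the gas phase. Next, going from electronic energy to free energy (harmonic, 1 atm) at B3LYP-D3(BJ)/def2-SVP in the gas phase lowers the barrier, counted from the reactant at its lowest located minimum, by 4.3 kcal/mol. With the soft vibrations handled separately one finds a 56.4 kcal/mol barrier in free energy (low modes after Grimme, 1 atm) above the reactant at its lowest located minimum at ωB97M-V/def2-TZVP//B3LYP-D3(BJ)/def2-SVP in the gas phase. Changing the standard state gives a 56.4 kcal/mol barrier in free energy (low modes after Grimme, 1 M) above the reactant at its lowest located minimum at ωB97M-V/def2-TZVP//B3LYP-D3(BJ)/def2-SVP in the gas phase.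

The starting point of the count is the remaining choice. Following the path back from the saddle point to its own minimum yields a 60.5 kcal/mol barrier in electronic energy above the minimum at the reactant end of the path at ωB97M-V/def2-TZVP//B3LYP-D3(BJ)/def2-SVP in the gas phase.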